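At the reactant end of the path, before any bond has started to change, the molecule is the cyclic ketone `C[C@@H]1C=C(C(=O)N(C)C)CC1=O`. Its five-membered ring holds one ketone carbonyl group, one carbon-carbon double bond and one methylene group. Read with labels, the whole step is `CN(C)C(=O)[C:5]1=[CH:7][C@@H:6](C)[C:2](=[O:9])[CH2:8]1>>CN(C)C(=O)[C:5](/[CH:7]=[CH:6]\C)=[CH2:8].[C-:2]#[O+:9]`. The step drawn here, read from left to right, is a cheletropic loss of carbon monoxide from a cyclic ketone to a diene.

In what order do the atoms stand in the ring? Going round from the ketone carbon, the ring runs C2, C6, C7, C5, C8 and back to C2. The drawn double bond of the ring lies between C7 and C5. O9 is double-bonded to C2 and stands outside the ring.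

What does each of these atoms carry? C2 has O9 and its two ring neighbours, and nothing else. C6 carries a methyl group and a hydrogen, and it is the one stereocentre of the ketone. C7 carries one hydrogen. C5 carries the dimethylamide group, joined through the amide carbonyl carbon. C8 is the methylene carbon, with two hydrogens. The two neighbours of C2 thus differ as drawn: C6 bears the methyl group, while C8 bears no substituent and stands next to the amide-bearing C5.

Which bonds break? There are two of them. C6-C2 breaks, and C8-C2 breaks. Each of them ties C2 to the ring, and with both gone, C2 and O9 are free of the rest of the molecule. No bond forms between atoms that were unbonded in the ketone; every other change is a change of order between atoms already joined.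

What becomes of those joined atoms? C6-C7 rises to a double bond. C5-C8 rises to a double bond. C7-C5 drops to a single bond. C2-O9 rises to a triple bond. The one carbon-carbon double bond of the ring has given way to two in an open chain.

What stands at the far end of the path? C2 and O9 have left as carbon monoxide, `[C-]#[O+]`. The four carbons C8, C5, C7 and C6 now form the chain of the diene `[CH2:8]=[C:5](/[CH:7]=[CH:6]\C)C(=O)N(C)C`. C8 is its terminal methylene end, C5 still bears the dimethylamide group, and C6 still bears the methyl group, now with no stereocentre there. The diene is drawn with the methyl group and C5 cis about C6-C7. One ketone has become two molecules.

How far a bond has come means the share that it has made of its change in Wiberg bond order between the path's two ends; energies are electronic, at B3LYP-D3(BJ)/def2-SVP, in the gas phase, counted from the minimum at the reactant end of the path. The step has a barrier of 55.1 kcal/mol and a reaction energy of +29.8 kcal/mol. The saddle point in numbers: C6-C2 2.17 Å (bond order 0.36) and C8-C2 2.14 Å (bond order 0.39). The 333 steps of its class, computed alike, have a median of 58% for how far the two breaking bonds have come at the saddle point, and eight of ten lie between 56% and 60%; here it is 61% on the mean: this step lies at the upper edge of that span, within a point of its end. These steps split at their median reaction energy, +28.4 kcal/mol: the less uphill half has its saddle points at a median of 57%, the other half at 58%: within a point of each other: in this class the two halves do not part; this step is of the more uphill half. Its class beside two others computed alike, in the order of their median reaction energies; each gives that median and the median of how far the bonds have come at the saddle points: 67 steps of the kind an allylboration of an aldehyde: -36.4 kcal/mol, 38%; 53 steps of the kind a [2+2] cycloaddition of a ketene with an alkene to a cyclobutanone: -28.4 kcal/mol, 41%; this step's own class, 333 steps: +28.4 kcal/mol, 58%. Within 2 points of the median of this step's class: there lie eight of ten or more of its steps, and so much a next step of the class has to allow for.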